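`CN1[CH2:9][C:7](c2ccc([N+](=O)[O-])cc2)=[C:5](C)[CH2:6]1>>Cn1[cH:9][c:7](-c2ccc([N+](=O)[O-])cc2)[c:5](C)[cH:6]1.[H][H]`

`CN1[CH2:9][C:7](c2ccccc2)=[C:5](C)[CH2:6]1>>Cn1[cH:9][c:7](-c2ccccc2)[c:5](C)[cH:6]1.[H][H]`

One class holds both reactions shown: taken from left to right as drawn, either one is a loss of dihydrogen from a five-membered ring (a 1,4-elimination across the ring).

The single change between the two structures is the group on C7: a 4-nitrophenyl group in the 4-nitrophenyl member, a phenyl group in the phenyl member. On the left-hand side of each reaction stands one molecule, a five-membered ring of one nitrogen and four carbons. Its nitrogen bears a methyl group and is bonded to the methylene carbons C9 and C6; between these lie C7 and C5, joined by a double bond, and C5 bears a methyl group. The right-hand side of each reaction holds two molecules: a pyrrole, in which C9 and C6 each bear one hydrogen, and dihydrogen. H9 stands on C9 and H6 on C6 on the left-hand side. H9-H6 forms, and H9-C9 and C6-H6 break. Within the ring, C9-C7 rises to a double bond, C5-C6 rises to a double bond, and C7-C5 drops to a single bond. On both sides of both reactions the changed group sits on C7, an atom whose ring bonds change; C7 is bonded to C9, which bears H9 on the left-hand side, and stands two bonds from C6. The nitro group that separates the two groups stands at the para position of the six-membered ring on C7, with its nitrogen five bonds from C7.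

What is compared throughout is the electronic reaction energy in the gas phase; a reaction energy is, for both members, the difference between the separate, relaxed molecules of the two sides, left-hand side subtracted from right-hand side; lower means further towards the negative; at 1.0 kcal/mol or less apart, two reaction energies are too close to call; the four numbers rest on the structures optimised at B3LYP-D3(BJ)/def2-SVP. At B3LYP-D3(BJ)/def2-SVP the reaction energy of the 4-nitrophenyl member is 5.0 kcal/mol and that of the phenyl member 6.2 kcal/mol: a difference of 1.2 kcal/mol, and the 4-nitrophenyl member lies lower. The reaction energies at B3LYP-D3(BJ)/def2-TZVP are 4.1 kcal/mol (the 4-nitrophenyl member) and 5.2 kcal/mol (the phenyl member); the two differ by 1.1 kcal/mol, with the 4-nitrophenyl member the lower. The difference, the phenyl member's reaction energy less the 4-nitrophenyl member's, is itself a reaction energy: that of a formal exchange, the phenyl member's reaction run forwards and the 4-nitrophenyl member's run backwards. The 4-nitrophenyl member's reaction energy shifts by -0.9 kcal/mol between B3LYP-D3(BJ)/def2-SVP and B3LYP-D3(BJ)/def2-TZVP; the phenyl member's shifts by -1.0 kcal/mol: the difference goes from +1.2 kcal/mol to +1.1 kcal/mol, a change of 0.1 kcal/mol. Within the class (213 counted pairs from 178 reactions), 0.1 kcal/mol is the median size of a difference's change, 1.0 kcal/mol that of a reaction energy's shift; in eight pairs out of ten the change is 0.2 kcal/mol or less; of 88 pairs with a lower member at B3LYP-D3(BJ)/def2-SVP, that member is still the lower at B3LYP-D3(BJ)/def2-TZVP in 85, the other one in none, and the call is too close in 3; that count includes this pair. Looking ahead to the next pair of this class, the difference at B3LYP-D3(BJ)/def2-SVP serves as the estimate at B3LYP-D3(BJ)/def2-TZVP, to within 0.2 kcal/mol eight times out of ten; of the 88 ranked pairs the ranking survives in 85; for a single reaction energy the median shift is 1.0 kcal/mol, two times the difference's 0.1 kcal/mol or more; the 0.2 kcal/mol reflects how the differences scatter, not how accurate either level is. This pair's own difference changes by 0.1 kcal/mol between the two settings, within the rule's 0.2 kcal/mol; the ranking is the same both times: the 4-nitrophenyl member lies lower at B3LYP-D3(BJ)/def2-SVP and at B3LYP-D3(BJ)/def2-TZVP.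

How often such an estimate holds was counted on some computed cases of the class; for further cases it may hold less often.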